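Student: What happens when the ketene in this aryl ketone meets ethyne, and how hard is the climb?

Tutor: Two bonds have to be made in `COc1cccc([C:4](=[O:3])[CH:1]=[C:7]=[O:8])c1.[CH:2]#[CH:10]>>COc1cccc(-[c:4]2[o:3][cH:2][cH:10][c:7](=[O:8])[cH:1]2)c1`: O3-C2 and C7-C10. No bond has to be broken outright. Let us read the drawing slowly. In `COc1cccc([C:4](=[O:3])[CH:1]=[C:7]=[O:8])c1`, C4 carries the benzene ring with its methoxy group and is doubly bonded to O3. C4 is also joined to C1, C1 is doubly bonded to C7, and C7 is doubly bonded to O8. In `[CH:2]#[CH:10]`, C2 and C10 are joined by a triple bond, and each carries one hydrogen. Now trace the atoms O3, C4, C1 and C7 as a chain. O3 and C7 stand at its two ends, C2 and C10 bridge those ends, so a ring closes.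

Inside that chain the drawn bonds shift as well: O3-C4 drops to a single bond, C1-C7 drops to a single bond, and C4-C1 rises to a double bond. C2-C10, a triple bond on the left, is a double bond on the right. The drawn product carries a six-membered ring with one oxygen atom in it. The benzene ring stays outside that ring as a substituent. The step drawn here, read from left to right, is a [4+2] cycloaddition of an alpha-oxoketene with an alkyne to a 4H-pyran-4-one.

The drawing stops there, and the rest is for the calculation. For the numbers, what follows is electronic energy at B3LYP-D3(BJ)/def2-SVP in the gas phase wherever nothing else is named, with each barrier counted from the complex of the two partners. The charges are IAO charges and the bond orders are of Wiberg's kind, in the IAO basis.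

Where does the transition state lie? The transition state comes at 32% of the stretch of the path in which the bonds change. Look at the two forming bonds there, O3-C2 and C7-C10: 32% into the stretch of the path in which the bonds change, the electronic energy at B3LYP-D3(BJ)/def2-SVP in the gas phase stands at 20.4 kcal/mol above the complex of the two partners; O3-C2 is 2.17 Å long (bond order 0.20), C7-C10 is 2.09 Å long (0.32). How far have the bond changes come at that point? Judged by how far the bond changes have come at the transition state, 23% on average (under 40% early, over 60% late), the transition state is early; the per cent of the stretch says where it lies on the way, which is another measure. The path runs in one stage.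

How high is the barrier? The calculation gives a barrier in electronic energy above the complex of the two partners at B3LYP-D3(BJ)/def2-SVP in the gas phase that comes to 20.4 kcal/mol, and beside it stands a barrier in electronic energy above the complex of the two partners at ωB97M-V/def2-TZVP//B3LYP-D3(BJ)/def2-SVP in the gas phase that comes to 26.2 kcal/mol.

Take O3-C2 and C7-C10 once again: 99% into the stretch of the path in which the bonds change, the electronic energy at B3LYP-D3(BJ)/def2-SVP in the gas phase stands at 43.4 kcal/mol below the complex of the two partners; O3-C2 is 1.47 Å long (bond order 1.01), C7-C10 is 1.51 Å long (1.02). The point at 99% of that stretch is not the path's end: its energy stands 15.4 kcal/mol above the minimum at the product end of the path. The step comes with a -58.8 kcal/mol reaction energy in electronic energy between the minima at the two ends of the path at B3LYP-D3(BJ)/def2-SVP in the gas phase.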